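Let us begin with what stands on the board. We have `C[C:8](C)=[S+:9][O-:2]`, where C8 carries two methyl groups and a double bond to S9, and S9 carries O2, with the formal positive charge on sulfur and the formal negative charge on oxygen. Beside it we draw `c1coc([C:1]#[CH:5])n1`, whose triple bond joins C1 and C5: C1 bears the oxazolyl ring, and C5 bears a single hydrogen.

The atoms C8 and O2 must each find a carbon of that triple bond, and there are two ways to do it. On the path named substituted carbon at carbon, C8-C1 forms and O2-C5 forms, which gives `C[C:8]1(C)[S:9][O:2][CH:5]=[C:1]1c1ncco1`. On the path named substituted carbon at oxygen, C8-C5 forms and O2-C1 forms, which gives `C[C:8]1(C)[CH:5]=[C:1](c2ncco2)[O:2][S:9]1`. In both products a ring of five atoms closes, made of C8, S9, O2, C1 and C5. We see C8-S9 drawn double in the reactant and single in the ring, and C1-C5 drawn triple in the reactant and double in the ring.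

What would someone make of these drawings alone? The forecaster reasoned that the two methyl groups would push electron density onto C8 and make it the nucleophilic end, which is probably a mistake, as the nucleophilic end of such a dipole is usually the oxygen. The forecaster reasoned that the oxazolyl ring would stabilise negative charge on C1 and leave C5 as the more electrophilic end of the triple bond. The forecaster expected that C8 would then pair with C5 and O2 with C1. It thought that the two methyl groups on C8 would do better beside the bare C5 than beside C1 with its ring. The forecaster judged that these two arguments would reinforce each other. The forecaster expected that the substituted carbon at oxygen path would have the lower barrier by a clear margin.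

Energies are given in electronic energy at ωB97M-V/def2-TZVP//B3LYP-D3(BJ)/def2-SVP in the gas phase, unless something else is named, and a barrier is counted from the separated molecules. The blind forecast that the substituted carbon at oxygen path would have the lower barrier does not hold: the barrier in electronic energy above the separated molecules at ωB97M-V/def2-TZVP//B3LYP-D3(BJ)/def2-SVP in the gas phase on the substituted carbon at carbon path, 19.7 kcal/mol, is lower than that on the substituted carbon at oxygen path, 23.3 kcal/mol. As to the size of the gap, the blind forecast of 4.0 kcal/mol for the gap by which the substituted carbon at oxygen path would lie below the other, both barriers taken in electronic energy above the separated molecules at ωB97M-V/def2-TZVP//B3LYP-D3(BJ)/def2-SVP in the gas phase, came out 7.6 kcal/mol too large.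

Now we put the two paths side by side. The barrier in electronic energy above the separated molecules at ωB97M-V/def2-TZVP//B3LYP-D3(BJ)/def2-SVP in the gas phase of the substituted carbon at carbon path lies 3.6 kcal/mol below that of the substituted carbon at oxygen path. The substituted carbon at carbon path is favoured over the substituted carbon at oxygen path, of the paths computed. The geometries come with energies of their own. The barrier in electronic energy above the separated molecules at B3LYP-D3(BJ)/def2-SVP in the gas phase on the substituted carbon at oxygen path, 12.3 kcal/mol, is higher than that on the substituted carbon at carbon path, 8.8 kcal/mol. Next we turn to the two products. The reaction energy in electronic energy between the separate, relaxed molecules of the two sides at ωB97M-V/def2-TZVP//B3LYP-D3(BJ)/def2-SVP in the gas phase on the substituted carbon at oxygen path, -50.3 kcal/mol, is higher than that on the substituted carbon at carbon path, -54.4 kcal/mol.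

We go on to the transition states, where a ring of five atoms takes shape on each path. Throughout, by bond order is meant the Wiberg bond order in the IAO basis, by charge the IAO charge, at B3LYP-D3(BJ)/def2-SVP. How far have the two forming bonds come? The transition state is early in both paths, and the mean share of their change in bond order that the two forming bonds have made at the transition state of the substituted carbon at oxygen path, 30%, and that at the transition state of the substituted carbon at carbon path, 30%, are about the same. How evenly do they move? The synchronicity at the transition state of the substituted carbon at oxygen path, 0.53, is smaller than that at the transition state of the substituted carbon at carbon path, 0.83. For the pair of new bonds on the second path we can name the atoms: at the transition state of the substituted carbon at oxygen path, O2-C1 is less advanced than C8-C5.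

Next we look at the charges on the reacting atoms. We begin with the carbon that bears the methyl groups: the charge on C8 at the transition state of the substituted carbon at carbon path, -0.06 e, is more positive than that at the transition state of the substituted carbon at oxygen path, -0.09 e. On the carbons of the triple bond, the calculation has C1 with a charge of -0.16 e at the transition state of the substituted carbon at carbon path and C5 with a charge of -0.07 e. The rival path has C1 with a charge of 0.01 e at the transition state of the substituted carbon at oxygen path and C5 with a charge of -0.19 e. That leaves the oxygen: the charge on O2 at the transition state of the substituted carbon at carbon path, -0.66 e, is more positive than that at the transition state of the substituted carbon at oxygen path, -0.74 e.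

Does the charge on O2 at the transition state go along with the barrier here?

In this pair the lower barrier in electronic energy above the separated molecules at ωB97M-V/def2-TZVP//B3LYP-D3(BJ)/def2-SVP in the gas phase goes with the less negative charge on O2 at the transition state.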